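`O[CH:4]=[CH2:3].[H]/[N:8]=[CH:2]/CO[CH3:5]`

The hydroxyl group sits on C4 of the enol, and C3 is the methylene end of its double bond. In the imine, C2 carries the double bond to N8, and N8 bears one hydrogen. One methylene group along from C2 stands an ether oxygen, and that oxygen carries the methyl carbon C5, with H5 as one of its three hydrogens. The reaction as drawn is `O[CH:4]=[CH2:3].[H]/[N:8]=[CH:2]/CO[CH3:5]>>O[CH:4]1[CH2:3][CH:2]([NH2:8])CO[CH2:5]1`. C2-C3, C4-C5 and N8-H5 form in the same step, and C5-H5 breaks. C2-N8 and C4-C3 each drop to a single bond. The product `NC1COCC(O)C1` is a six-membered ring holding one oxygen, with an amino group on one carbon and a hydroxyl group on another.

The forecaster reasoned that the path would run in two stages, with C2-C3 forming first and then the hydrogen shift and the C4-C5 closure coming as one coupled event. It reasoned that the saturated carbon C5 would bond to C4 only once N8 had pulled H5 away, so N8-H5 should form ahead of C4-C5. The forecaster judged the breaking of C5-H5 to be the costly part of the step, and it concluded that the transition state would be late with the new ring largely assembled.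

Now to the calculation. Energies are given in electronic energy at B3LYP-D3(BJ)/def2-SVP in the gas phase, unless something else is named, and a barrier is counted from the complex of the two partners, and bond orders are Wiberg bond orders in the IAO basis.

Where does the transition state lie? The transition state comes at 33% of the stretch of the path in which the bonds change. The atoms to look at there are H5 and its neighbours C5 and N8: at 33% of the stretch of the path in which the bonds change the electronic energy at B3LYP-D3(BJ)/def2-SVP in the gas phase is 68.3 kcal/mol above the complex of the two partners, with C4-C5 at 2.56 Å (bond order 0.24), N8-H5 at 1.15 Å (0.62), C2-C3 at 2.21 Å (0.36), C5-H5 at 1.60 Å (0.28). The blind forecast that C2-C3 would form first does not hold: by these bond orders the hydrogen shift is further along.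

Two barriers belong here. The calculation gives a barrier of 75.4 kcal/mol in electronic energy above the complex of the two partners at ωB97M-V/def2-TZVP//B3LYP-D3(BJ)/def2-SVP in the gas phase. The path itself carries a barrier of 68.3 kcal/mol in electronic energy above the complex of the two partners at B3LYP-D3(BJ)/def2-SVP in the gas phase. The blind forecast of 58.0 kcal/mol for the barrier in electronic energy above the complex of the two partners at B3LYP-D3(BJ)/def2-SVP in the gas phase was 10.3 kcal/mol too low. On where this saddle point sits, the blind forecast that the transition state would be late does not hold: the four forming and breaking bonds have made 50% of their change in bond order at the transition state, on average: by that measure (under 40% early, over 60% late) it is central; where it lies on the way, in per cent of the stretch, is another measure.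

Do the bonds change together or one after the other? The blind forecast that N8-H5 would change before C4-C5 along the path holds: along the path C4-C5 lags behind N8-H5. For these two bonds, N8-H5 is half changed at 28% of the stretch of the path in which the bonds change, and C4-C5 is half changed at 49% of that stretch. As for the shape of the path, the blind forecast that the path would run in two stages does not hold: the path has a single stage.

Turn then to C2-C3 and C4-C5, the ring's two new carbon-carbon bonds: at 98% of the stretch of the path in which the bonds change the electronic energy at B3LYP-D3(BJ)/def2-SVP in the gas phase is 11.6 kcal/mol above the complex of the two partners, with C4-C5 at 2.02 Å (bond order 0.81), N8-H5 at 1.02 Å (0.90), C2-C3 at 1.61 Å (0.95), C5-H5 at 2.12 Å (0.01). The point at 98% of that stretch is not the path's end: its energy stands 39.6 kcal/mol above the minimum at the product end of the path. The step has a reaction energy in electronic energy between the minima at the two ends of the path at B3LYP-D3(BJ)/def2-SVP in the gas phase that comes to -28.0 kcal/mol.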